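Which bonds change in `CO[C:7](C)=[C:2]=O.Fc1cc(F)cc([CH:4]=[O:6])c1>>CO[C@:7]1(C)[C:2](=O)[O:6][C@H:4]1c1cc(F)cc(F)c1`, and what does the calculation give for the barrier of this step?

Two bonds have to be made, C7-C4 and C2-O6. Nothing has to be broken outright: C7-C2 drops to a single bond, and C4-O6 drops to a single bond. The step drawn here, read from left to right, is a [2+2] cycloaddition of a ketene with a carbonyl compound to a beta-lactone.

Take each partner in turn. The ketene `CO[C:7](C)=[C:2]=O` is a chain of two carbons and one oxygen joined by two double bonds: C7 is double-bonded to C2, and C2 is double-bonded to its own oxygen. That terminal oxygen carries no label, and its bond to C2 stays a double bond from left to right. C7 carries two substituents, a methoxy group attached through its oxygen and a methyl group. C2 bears nothing beyond C7 and that oxygen.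

The aldehyde `[O:6]=[CH:4]c1cc(F)cc(F)c1` brings C4 and O6. C4 carries one hydrogen and an aromatic ring, and O6 is the carbonyl oxygen, bonded to C4 alone. The aromatic ring bears two fluorine atoms, each meta to the ring carbon attached to C4, and neither fluorine sits on a reacting atom.

The new bonds pair the partners crosswise: the substituted ketene carbon C7 joins the aldehyde carbon C4, and the central ketene carbon C2 joins the aldehyde oxygen O6.

In the product `CO[C@:7]1(C)[C:2](=O)[O:6][C@H:4]1c1cc(F)cc(F)c1`, C7, C2, O6 and C4 make up a new four-membered ring. C7 now bears the methoxy and methyl groups beside its two ring bonds, C2 is the lactone carbonyl carbon, O6 is the ring oxygen, and C4 keeps its hydrogen and aromatic ring. C7 and C4 are both stereocentres as drawn.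

The geometries come from B3LYP-D3(BJ)/def2-SVP; the barriers, electronic energies in the gas phase, count from the separated molecules. -1.0 kcal/mol: by so much this step's barrier moves from M06-2X/def2-TZVP, 16.0 kcal/mol, to ωB97M-V/def2-TZVP, 15.0 kcal/mol. The class's own record, 357 steps computed alike: a median move of -0.9 kcal/mol, eight of ten from -1.3 kcal/mol to 0.0 kcal/mol: this step lies inside that span. A next step of this class computed alike: its barrier at M06-2X/def2-TZVP plus the class's median, give or take 0.9 kcal/mol, is what to expect at ωB97M-V/def2-TZVP: it held in eight of ten or more of these steps. Held against this step: the sum, 15.1 kcal/mol, lies 0.1 kcal/mol from the barrier at ωB97M-V/def2-TZVP, 15.0 kcal/mol: inside the allowance.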